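The bonds that have to be made and broken carry their atom labels in the reaction as drawn: `COC(=O)[c:9]1[n:6][cH:5][cH:11][n:7][n:3]1.CS[CH:2]=[CH2:8]>>COC(=O)[C@:9]12[N:6]=[CH:5][C@H:11]([N:7]=[N:3]1)[C@H:2](SC)[CH2:8]2`. As drawn, from left to right, this step is a Diels-Alder reaction of an azine with an alkene. On the left stand two molecules. The azine is a six-membered ring of three nitrogen atoms and three carbon atoms, running C9, N6, C5, C11, N7, N3, and it carries a methyl ester group on C9; C5 and C11 each bear one hydrogen. The alkene is methyl vinyl sulfide: C2 bears one hydrogen and the methylthio group, and C8 is a methylene end. On the right stands one molecule, a bicyclic adduct. Two bonds form: C9-C8 joins the methylene end to the ester-bearing ring carbon, and C11-C2 joins the sulfur-bearing alkene carbon to the ring carbon bonded to N7. No bond is gone from the drawing entirely. C8-C2 drops to a single bond. C9-N3, C9-N6, N7-C11 and C5-C11 each drop to a single bond. N3-N7 rises to a double bond, and N6-C5 rises to a double bond. C9 and C11 are the bridgeheads of the adduct, linked by three bridges of two atoms each: N6 and C5, N3 and N7, C8 and C2. The energies are electronic, in the gas phase; both levels are run on one set of geometries, from B3LYP-D3(BJ)/def2-SVP; a reaction energy is the difference between the separate, relaxed molecules of the two sides. From B3LYP-D3(BJ)/def2-SVP to B3LYP-D3(BJ)/def2-TZVP this step's reaction energy goes from -15.6 kcal/mol to -10.0 kcal/mol, a shift of +5.6 kcal/mol. Within the class, over 586 counted steps, the shift has its median at +6.0 kcal/mol; +5.1 kcal/mol to +7.5 kcal/mol holds eight of ten; this step, one of those counted, lies inside that span. With a further step of this class in hand, the reaction energy at B3LYP-D3(BJ)/def2-TZVP is estimated as the one at B3LYP-D3(BJ)/def2-SVP plus 6.0 kcal/mol, allowing 1.5 kcal/mol, that span's farthest reach from its median; that margin is on the change of level alone. For this step the rule yields -15.6 kcal/mol plus 6.0 kcal/mol, that is -9.6 kcal/mol; the value computed at B3LYP-D3(BJ)/def2-TZVP is -10.0 kcal/mol; the difference, 0.4 kcal/mol, is inside the margin. For steps of this kind the more reliable ωB97M-V/def2-TZVP puts the reaction energy about 10 kcal/mol lower than B3LYP-D3(BJ)/def2-TZVP does, which would make it about -20 kcal/mol for this step.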